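In `C[C:2]#[N+:9][CH2-:4].C[C:7](Oc1ccccc1)=[CH2:1]>>C[C:2]1=[N:9][CH2:4][C@:7](C)(Oc2ccccc2)[CH2:1]1`, the bonds to be made are C2-C1 and C4-C7. As drawn, from left to right, this step is a 1,3-dipolar cycloaddition of a nitrile ylide to an alkene. The nitrile ylide has C2, N9 and C4 as its reacting chain. C2 carries a methyl group and is drawn triply bonded to N9, which bears a formal positive charge. C4 is a methylene end with a formal negative charge, singly bonded to N9. The alkene partner has its double bond between C1 and C7. C1 is a methylene end, and C7 carries a methyl group and a phenoxy group attached through its oxygen. The methylene end of the ylide, C4, takes the substituted alkene carbon C7, and the methyl-bearing C2 takes C1. C1-C7 drops to a single bond. N9 ends up neutral, with a double bond to C2. The product is a five-membered ring of C2, N9, C4, C7 and C1, and C7 is drawn with a defined configuration. Each barrier stands above the separated molecules; a solvent model enters by single points alone, on the geometries optimised in the gas phase; the level is B3LYP-D3(BJ)/def2-SVP throughout, and the kind of energy is electronic. For this step a barrier of 7.3 kcal/mol in the gas phase stands beside one of 8.3 kcal/mol in a conductor-like polarizable continuum model of toluene: the change of medium shifts the barrier by +1.0 kcal/mol. Across the 166 steps counted in this class, the shifts centre on a median of +1.0 kcal/mol, with eight of ten inside +0.5 kcal/mol to +1.5 kcal/mol; this step is one of the counted; it lies within that span. Where a further step of this class comes in, add 1.0 kcal/mol to its barrier in the gas phase to estimate the one in the conductor-like model of toluene, the margin being 0.5 kcal/mol (so far does the span reach from its median); the margin is as wide as the shift scatters in the class and says nothing of a model's accuracy. For the step at hand, 7.3 kcal/mol plus 1.0 kcal/mol gives 8.3 kcal/mol, the very value computed in the conductor-like model of toluene, to the tenth; without the 1.0 kcal/mol of the rule the gap is 1.0 kcal/mol.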